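The forecaster thought first of an electronic match between the two molecules. Before that thought can be weighed, what has to be known is the step itself: `CSc1ccc([N:5]=[N+:1]=[N-:4])cc1.N#C[C:9](C#N)=[CH2:8]>>CSc1ccc([N:5]2[N:1]=[N:4][C:9](C#N)(C#N)[CH2:8]2)cc1`. The step drawn here, read from left to right, is a 1,3-dipolar cycloaddition of an azide to an alkene. Partner A is `CSc1ccc([N:5]=[N+:1]=[N-:4])cc1`, which bears N1, N4 and N5, and partner B is `[CH2:8]=[C:9](C#N)C#N`, which bears C8 and C9.

What can be read off the drawing? The methylthio group stands para to N5 on the aryl ring, N1 stands between N4 and N5, and both cyano groups stand on C9, while C8 is a methylene end. N5-C8 and N4-C9 are the two bonds that form. The product carries a five-membered ring.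

The forecaster reasoned that the methylthio group would push electron density onto N5 and raise the filled frontier orbital of partner A. It reasoned that the cyano groups would pull the vacant orbital of partner B down and concentrate it on C8. The forecaster concluded that the main interaction should run between N5 and C8. It judged that N5-C8 should be advanced at the transition state, and that N4-C9 should stay long and weak. The forecaster guessed a length for each of the two forming bonds. The forecaster argued that an azide with this donor group facing a doubly activated alkene should have a small frontier gap, and therefore a low barrier above the complex of the two partners. The forecaster concluded that a low barrier and a small share of bond formation at C9 should place the transition state on the early side.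

The test begins with geometry: how long is each forming bond? The path ends with N5-C8 at 1.46 Å at the product end of the path, and the optimised structure has N5-C8 at 1.92 Å at the transition state. The forecast of 2.05 Å for N5-C8 was 0.13 Å too long, which counts as a hit. What of the other forming bond? It ends with N4-C9 at 1.54 Å at the product end of the path, and the same optimised structure has N4-C9 at 2.38 Å at the transition state. The forecast of 2.60 Å for N4-C9 was 0.22 Å too long.

Lengths are one measure, and a sceptic wants a second. By bond order is meant the Wiberg bond order in the IAO basis, by charge the IAO charge, at B3LYP-D3(BJ)/def2-SVP. The calculation has an N5-C8 bond order of 0.47 at the transition state and an N4-C9 bond order of 0.24. Inside the partners, the same structure carries a C8-C9 bond order of 1.37 and an N1-N4 bond order of 2.20. How far has each forming bond come? N5-C8 has made 48% of its change in bond order, and N4-C9 has made 26% of its change in bond order. The two forming bonds have made 37% of their change in bond order on average. The blind forecast that the transition state would be early holds: this is an early transition state.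

Where do the frontier orbitals of the two partners stand? The gap from the HOMO of partner A to the LUMO of partner B at B3LYP-D3(BJ)/def2-SVP, 2.7 eV, is smaller than the gap from the HOMO of partner B to the LUMO of partner A at B3LYP-D3(BJ)/def2-SVP, 7.6 eV.

Energy is the remaining question, and its convention has to be fixed before any figure means anything. Unless something else is named, an energy here is an electronic energy with zero-point energy at PBE0-D3(BJ)/def2-TZVP on geometries from B3LYP-D3(BJ)/def2-SVP in the gas phase, and a barrier is counted from the complex of the two partners. What does it cost to bring the partners into this geometry, and what comes back from their contact? The 17.0 kcal/mol of electronic energy to distort partner A, the 8.9 kcal/mol of electronic energy to distort partner B and the electronic interaction energy of -16.1 kcal/mol between them add up to the barrier of 9.8 kcal/mol in electronic energy above the separated molecules at B3LYP-D3(BJ)/def2-SVP in the gas phase. The whole step carries a reaction energy of -12.5 kcal/mol in electronic energy with zero-point energy between the minima at the two ends of the path at PBE0-D3(BJ)/def2-TZVP//B3LYP-D3(BJ)/def2-SVP in the gas phase. One height remains to be asked for, and the calculation supplies a barrier in electronic energy with zero-point energy above the complex of the two partners at PBE0-D3(BJ)/def2-TZVP//B3LYP-D3(BJ)/def2-SVP in the gas phase that comes to 17.1 kcal/mol. The blind forecast of 10.5 kcal/mol for the barrier in electronic energy with zero-point energy above the complex of the two partners at PBE0-D3(BJ)/def2-TZVP//B3LYP-D3(BJ)/def2-SVP in the gas phase was 6.6 kcal/mol too low.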